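`c1ccc([C:5]2=[C:6](C3OCCO3)[C:2](=[O:7])[C:1](=[O:3])[O:8]2)cc1>>[O+:3]#[C-:1].c1ccc([C:5](=[O:8])[C:6](C2OCCO2)=[C:2]=[O:7])cc1`

`COC[C:6]1=[C:5](c2ccccc2)[O:8][C:1](=[O:3])[C:2]1=[O:7]>>COC[C:6]([C:5](c1ccccc1)=[O:8])=[C:2]=[O:7].[C-:1]#[O+:3]`

Each of the two reactions drawn here, read from left to right, is a loss of carbon monoxide from a furan-2,3-dione to an alpha-oxoketene.

The single change between the two structures is the group on C6: the 1,3-dioxolan-2-yl member carries a 1,3-dioxolan-2-yl group there, and the methoxymethyl member carries a methoxymethyl group. The 1,3-dioxolan-2-yl group is a saturated five-membered ring with two oxygens, attached through the carbon between them. The methoxymethyl group is attached through its methylene carbon, which bears the methoxy oxygen.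

Everything else is common to the two reactants. Each is a five-membered ring with one ring oxygen, two neighbouring carbonyl groups and one carbon-carbon double bond. In the labels, O8 links C1 and C5, C1 bears O3, C2 bears O7, and C5 bears a phenyl group.

The same two bonds break in both reactions, O8-C1 and C1-C2, and no new bond forms between separate atoms. The ring opens and C1 departs with O3, as C1-O3 rises to a triple bond. O8-C5 rises to a double bond, which makes C5 a phenyl ketone carbon. C6-C5 drops to a single bond, and C2-C6 rises to a double bond.

The varied group stands on C6, which is the end of neither broken bond. C6 is next to C2, an end of C1-C2, and its own bonds to C2 and C5 change order. The products in each case are carbon monoxide and an alpha-oxoketene that carries the varied group on C6.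

Which barrier is the lower is said only for gaps over 1.0 kcal/mol; the energies in both media rest on the geometries optimised in the gas phase; every barrier below is an electronic energy at B3LYP-D3(BJ)/def2-SVP; the zero of both barriers is the reactant at its lowest located minimum.

The 1,3-dioxolan-2-yl member's barrier stands at 32.4 kcal/mol and the methoxymethyl member's at 33.7 kcal/mol in the gas phase, a gap of 1.3 kcal/mol with the 1,3-dioxolan-2-yl member as the lower.

In a conductor-like polarizable continuum model of toluene the calculation gives 33.9 kcal/mol for the 1,3-dioxolan-2-yl member and 35.3 kcal/mol for the methoxymethyl member; between the two lies a gap of 1.4 kcal/mol, the 1,3-dioxolan-2-yl member being the lower.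

The change from the gas phase to the conductor-like model of toluene moves the 1,3-dioxolan-2-yl member's barrier by +1.5 kcal/mol and the methoxymethyl member's by +1.6 kcal/mol; taken as the methoxymethyl member's barrier less the 1,3-dioxolan-2-yl member's, the gap is +1.3 kcal/mol in the gas phase and +1.4 kcal/mol in the conductor-like model of toluene, a move of 0.1 kcal/mol.

For the 345 pairs counted in this class, which 238 reactions make up, a barrier's move has a median size of 1.6 kcal/mol, a gap's move one of 0.2 kcal/mol, and eight of ten gaps move by no more than 0.5 kcal/mol; 196 of the pairs have a gap that is called in the gas phase: in the conductor-like model of toluene the order is kept in 185 of these, turned round in none and too close to call in 11; the count holds this pair too.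

As for a further pair of this class, carry the gap over from the gas phase to the conductor-like model of toluene unchanged and allow 0.5 kcal/mol, which covers eight cases of ten; the barriers themselves move at least twice as far: 1.6 kcal/mol in the median against 0.2 kcal/mol; what is counted is how the change of medium carries through a pair, not the error of the continuum model.

Worked on this pair: a move of 0.1 kcal/mol, within the 0.5 kcal/mol that eight of ten keep; the 1,3-dioxolan-2-yl member has the lower barrier in the gas phase and in the conductor-like model of toluene alike: the order holds.

How often such an estimate holds was counted on some computed cases of the class; for further cases it may hold less often.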